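`CC(CC[C@H:2](c1c(-c2ccc(C(F)(F)F)cc2)cc(cc1)CC(O)=O)[N:7]1[CH2:5][CH2:6][CH:8]([F:3])[CH2:1][CH2:4]1)C`

The molecule holds a piperidine ring and a pair of benzene rings. Nitrogen N7 of the piperidine bonds to the stereogenic carbon C2, which also carries an isopentyl chain and the first benzene ring. That ring bears a carboxymethyl group opposite C2, and at the ortho position a direct single bond joins it to the second benzene ring, which has a trifluoromethyl group opposite that bond. Fluorine F3 sits on C8, the ring carbon across from N7.

`CC(CC[C@H:2](c1c(-c2ccc(C(F)(F)F)cc2)cc(cc1)CC(O)=O)[N:7]1[CH2:5][CH2:6][CH:8]([F:3])[CH2:1][CH2:4]1)C`

The moving part, C5-C6-C8-C1-C4-N7, is the whole piperidine ring, joined up by the bond N7-C5. No bond forms or breaks: this is a piperidine ring moving out of its chair. The chair is the one in which F3 on C8 is axial and C2 on N7 is equatorial. Whether this chair is the lower of the two was not computed. From the chair the ring moves to a twist-boat. A neural network potential named OrbMol v2 provided both energies and geometries.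

The forecaster took this saturated nitrogen ring as a case of the familiar passage from chair to twist-boat, with the barrier coming mainly from eclipsing torsions along one side of the ring. Nitrogen N7 carries no hydrogen, has a lone pair and flattens easily, and carbon-nitrogen bonds cost a little less in torsion than carbon-carbon bonds, so the forecaster put the barrier a little below that of the all-carbon ring. The twist-boat keeps several partly eclipsed bonds, and it was judged to stay clearly above the chair. F3 was thought too small to matter sterically, and having started axial it had no real strain to lose, though its dipole turned against the lone pair of N7 as it swung toward an isoclinal position, at what the forecaster took for a slight cost. The group on C2 was seen as crowded by the ortho aryl ring and the branched chain, and its gauche contacts with C4 and C5 were expected to ease in the twist form as N7 flattened and the group rotated. That easing was taken to lower the end a little and to help the top of the barrier too. On these grounds the forecaster committed to a barrier somewhat below the all-carbon value and a twist-boat lying clearly above the start.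

The calculation then followed the ring from the starting chair to the second minimum. The potential stands in for ωB97M-V/def2-TZVPD. Its energies read as follows. Gas-phase electronic energy is meant, counted from the starting form, where nothing else is named. The step crosses a saddle point 10.5 kcal/mol above the start in electronic energy and carries a barrier of 10.4 kcal/mol in free energy at 298 K, Grimme's treatment of low modes. The path began from one initial conformer. The guess for the barrier in electronic energy, 9.6 kcal/mol, was 0.9 kcal/mol too low. In the chair the angle sum at N7 is about 340°, at the top of the barrier 340°, in the twist-boat about 340°. By this measure, the guess that N7 would flatten in the twist form did not hold. The total pucker of the ring is 0.57 Å in the chair, 0.59 Å at the top of the barrier and 0.78 Å in the twist-boat. The opposite chair lies beyond this step and was not computed. The second minimum sits 5.9 kcal/mol above the first in electronic energy. In free energy at 298 K, end minus start is 5.4 kcal/mol. The ring then faces 4.6 kcal/mol in electronic energy for the reverse step. On the end minus the start in electronic energy the forecaster gave 4.6 kcal/mol, which is 1.3 kcal/mol too low.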